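At the transition state of the step below, which of the two new bonds has come further? The step as drawn is `CC[C:6]#[N+:1][CH2-:4].C1CC[C:7](=[O:5])C1>>CC[C:6]1=[N:1][CH2:4][O:5][C:7]12CCCC2`. The step drawn here, read from left to right, is a 1,3-dipolar cycloaddition of a nitrile ylide to a carbonyl group. Partner A is `[CH2-:4][N+:1]#[C:6]CC`, which bears N1, C4 and C6, and partner B is `[O:5]=[C:7]1CCCC1`, which bears O5 and C7.

In partner A, N1 carries the formal positive charge; it is triple-bonded to C6 and singly bonded to C4, which carries the formal negative charge. C4 bears two hydrogens, and C6 bears an ethyl group. Partner B is a ketone built on a five-membered carbon ring. Its carbonyl carbon, C7, is doubly bonded to O5 and flanked by two ring methylene groups. Two bonds form, C6-C7 and C4-O5, and they join the two ends of partner A to the two atoms of the carbonyl group. C7-O5 drops to a single bond, the triple bond at C6 becomes a double bond, and C7 ends up as the spiro centre shared by the old carbon ring and the new ring through C6, N1, C4 and O5. How far has each new bond come at the transition state? Which partner gives electrons to the other? What does it cost to bend each partner into shape, and what does the contact between them return?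

The bond orders are of Wiberg's kind, in the IAO basis and the charges are IAO charges, at B3LYP-D3(BJ)/def2-SVP. The optimised saddle point has a single imaginary frequency of 298i cm-1 and lengths of 2.12 Å for C6-C7 and 2.34 Å for C4-O5 at the transition state. The ring in the finished product has a C6-C7 distance of 1.53 Å at the product end of the path and a C4-O5 distance of 1.42 Å. In terms of bonding, the saddle point has C6-C7 with a bond order of 0.38 at the transition state and C4-O5 with a bond order of 0.19. C6-C7 stands at 39% of its change in bond order, while C4-O5 stands at 20% of its change in bond order. At the transition state, C6-C7 is further along than C4-O5. The existing bonds at the saddle point carry C7-O5 with a bond order of 1.58 at the transition state and C4-N1 with a bond order of 1.56. Placed on the whole path, the transition state is early, and the two forming bonds have made 29% of their change in bond order on average at the transition state. The path runs in one stage, with a synchronicity of 0.67 at the transition state.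

Electrons move between the partners on the way to this point: partner A has given up 0.27 e of charge at the transition state, and partner B has taken up 0.27 e of charge at the transition state. For the two possible pairings of frontier orbitals, the gap from the HOMO of partner B to the LUMO of partner A at B3LYP-D3(BJ)/def2-SVP, 6.5 eV, is larger than the gap from the HOMO of partner A to the LUMO of partner B at B3LYP-D3(BJ)/def2-SVP, 4.7 eV.

The energies come next. What follows is electronic energy at ωB97M-V/def2-TZVP on geometries from B3LYP-D3(BJ)/def2-SVP in the gas phase wherever nothing else is named, with each barrier counted from the separated molecules. For the price of bending, the electronic distortion energy of partner A at B3LYP-D3(BJ)/def2-SVP in the gas phase, 12.0 kcal/mol, and that of partner B, 11.2 kcal/mol, are about the same. Set against this cost is an electronic interaction energy of -19.7 kcal/mol between the two distorted partners at the transition state at B3LYP-D3(BJ)/def2-SVP in the gas phase. How high is the climb from the separated partners? The calculation gives a 5.2 kcal/mol barrier in electronic energy above the separated molecules at ωB97M-V/def2-TZVP//B3LYP-D3(BJ)/def2-SVP in the gas phase. Where does the step end? The spiro product lies at a reaction energy of -58.6 kcal/mol in electronic energy between the separate, relaxed molecules of the two sides at ωB97M-V/def2-TZVP//B3LYP-D3(BJ)/def2-SVP in the gas phase.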